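A: Take the groups around the reacting atoms in `c1cc(ccc1C(c1[c:8]c(ccc1Br)N(C(=O)c1cc(cc(c1O)Br)Br)C[CH:6]=[CH2:3])=O)Cl>>c1c(C(=O)c2c(Br)ccc3[c:8]2[C@H:6](CN3C(=O)c2cc(cc(Br)c2O)Br)[CH2:3])ccc(Cl)c1`. C8 is the ring carbon that carries the radical. One neighbour on the ring bears the amide nitrogen, and the other bears the chlorobenzoyl group. That nitrogen also carries the allyl group, whose inner carbon C6 is double-bonded to the terminal carbon C3.

B: Which bonds change?

A: C6-C8 forms, and C3-C6 drops to a single bond. The change drawn is a closure of a five-membered ring by an aryl radical onto an allyl group.

B: What would one expect from the structures alone?

A: The forecaster reasoned that aryl radicals were very reactive. It expected an early transition state with the C6-C8 distance long. It thought the short tether and the acyl group on nitrogen would exact a price for bringing C6 toward C8. It also expected the ring closure to add to the intrinsic barrier of the addition.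

B: What does the geometry say?

A: The reactant has C3-C6 of length 1.33 Å at the path's start. The saddle point shows C6-C8 measuring 2.36 Å at the transition state, beside C3-C6 at 1.34 Å in the transition state. The forecast of 2.32 Å for C6-C8 proved 0.04 Å too short.

B: And the product?

A: Its optimised structure shows a C6-C8 separation of 1.52 Å at the path's end, with C3-C6 at 1.48 Å at the product end.

B: How high is the barrier?

A: Barriers count from the starting minimum, as gas-phase electronic energy. The neural network potential OrbMol v2 provided energies and geometries. The calculation gives a 1.9 kcal/mol barrier. The blind forecast of 6.0 kcal/mol for the barrier lay 4.1 kcal/mol too high. The path was followed from a single initial conformer.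

B: And the energy of the whole step?

A: The closure comes with a reaction energy of -34.5 kcal/mol between the path's two minima. The potential was fitted to ωB97M-V/def2-TZVPD.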